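`[CH2:5]=[N+:4]=[N-:2].O=S(=O)(c1ccc(Cl)cc1)[C:1]#[N:7]>>O=S(=O)(c1ccc(Cl)cc1)[C:1]1=[N:7][N:2]=[N:4][CH2:5]1`

`C[CH:5]=[N+:4]=[N-:2].O=S(=O)(c1ccc(Cl)cc1)[C:1]#[N:7]>>C[C@@H:5]1[N:4]=[N:2][N:7]=[C:1]1S(=O)(=O)c1ccc(Cl)cc1`

The two reactions shown share their class: either one, taken from left to right as drawn, is a 1,3-dipolar cycloaddition of a diazo compound to a cyano group.

One group separates the two reactions: where the hydrogen member has a hydrogen on C5, the methyl member has a methyl group. The left-hand side of each member holds two separate molecules. One is the diazo compound, a chain of C5, N4 and N2 with a formal positive charge on N4 and a formal negative charge on N2. The other carries the cyano group, C1 triply bonded to N7, with C1 also bonded to the sulfur of a chlorophenyl sulfonyl group.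

The right-hand side of each member is one molecule with a five-membered ring, running C1, N7, N2, N4, C5 and back to C1. Two bonds are new there, C5-C1 and N2-N7, and they are the two that close this ring. No link between two atoms is gone. C5-N4 drops to a single bond. C1-N7, a triple bond on the left-hand side, is a double bond on the right-hand side. The formal charges of the diazo compound are absent from the ring.

The changed group sits directly on C5, an atom whose bonds change, on both sides of the reaction. On the left-hand side, the methyl group is attached to the carbon end of the diazo chain. On the right-hand side, it is attached to the ring carbon C5, which is bonded to N4 and C1. In the methyl member that ring carbon also bears one hydrogen and is drawn with a defined configuration, while in the hydrogen member it is a methylene group.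

The four numbers rest on the structures optimised at B3LYP-D3(BJ)/def2-SVP, on which the harmonic frequencies are computed at the same level; right-hand side less left-hand side, taken between the separate, relaxed molecules of the two sides: that is either member's reaction energy; the reaction energies compared come from the single level B3LYP-D3(BJ)/def2-SVP, for the gas phase; two reaction energies within 1.0 kcal/mol of each other are too close to call; otherwise the more negative one is named as the lower; each free energy is that of ideal gases at 1 atm and 298.15 K; where two molecules become one, the free motion of two is traded for vibration in one, and the entropy so lost puts the reaction energy in free energy above the electronic one.

The hydrogen member has a reaction energy of -22.1 kcal/mol in electronic energy, the methyl member one of -25.9 kcal/mol: a difference of 3.8 kcal/mol, and the methyl member lies lower.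

In free energy the reaction energy of the hydrogen member is -6.0 kcal/mol and that of the methyl member -8.4 kcal/mol: the methyl member is lower in reaction energy by 2.4 kcal/mol.

The difference, the methyl member's reaction energy less the hydrogen member's, is what a formal exchange would cost or give: the methyl member's reaction forwards together with the hydrogen member's backwards.

The shifts from electronic energy to free energy are +16.1 kcal/mol (the hydrogen member) and +17.5 kcal/mol (the methyl member); with its sign, the difference is -3.8 kcal/mol before and -2.4 kcal/mol after the change, 1.4 kcal/mol apart.

For 50 counted pairs from 40 reactions of the class, signs aside, the median is 17.0 kcal/mol for a reaction energy's shift and 0.5 kcal/mol for a difference's change, and 1.3 kcal/mol bounds the change in eight pairs out of ten; a lower member can be named in electronic energy in 41 pairs: in free energy the same member is lower in 31, the other in none, and the call is too close in 10; the pairs counted for the class include this pair.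

Given a further pair from this class, take the difference as it stands in electronic energy and use that value in free energy: eight pairs out of ten stay within 1.3 kcal/mol; in 31 of the 41 ranked pairs the lower member stays the same; a difference changes by 0.5 kcal/mol in the median, a reaction energy on its own shifts by 17.0 kcal/mol: at least twice as much; the 1.3 kcal/mol reflects how the differences scatter, not how accurate the harmonic treatment is.

For this pair the rule is off by 1.4 kcal/mol, a miss outside the 1.3 kcal/mol that covers eight pairs in ten; the ranking is the same both times: the methyl member lies lower in electronic energy and in free energy.

How often such an estimate holds was counted on some computed cases of the class; for further cases it may hold less often.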